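The structures as drawn place a bromine atom and a hydrogen on the end carbon of one ketene, and a methyl group and an isopropyl group on the end carbon of the other: `O=[C:8]=[CH:2]Br.CC(C)[C:3](C)=[C:6]=O>>CC(C)[C@:3]1(C)[C:8](=O)[C@@H:2](Br)[C:6]1=O`. As drawn, from left to right, this step is a [2+2] cycloaddition of two ketenes to a cyclobutane-1,3-dione.

The bromine-bearing molecule is `O=[C:8]=[CH:2]Br`. Its carbonyl carbon, C8, is double-bonded to oxygen and to C2, and C2 carries the bromine atom and the one hydrogen. The other molecule, `CC(C)[C:3](C)=[C:6]=O`, has the same ketene chain: C6 is its carbonyl carbon, double-bonded to oxygen and to C3, and C3 carries the methyl group and the isopropyl group. The branching carbon of the isopropyl group is bonded directly to C3, and C3 holds no hydrogen.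

The atoms pair crosswise, each end carbon joining the carbonyl carbon of the other molecule. C2-C6 forms between the bromine-bearing end carbon and the carbonyl carbon of the other ketene. C8-C3 forms between the carbonyl carbon of the bromine-bearing ketene and the end carbon with the methyl and isopropyl groups. In the same step, C2-C8 drops to a single bond and C3-C6 drops to a single bond, while the carbon-oxygen double bonds at C8 and C6 stay as drawn.

The product, `CC(C)[C@:3]1(C)[C:8](=O)[C@@H:2](Br)[C:6]1=O`, contains a new four-membered carbon ring, with C3, C8, C2 and C6 in ring order. Its two ketone carbons, C8 and C6, stand opposite each other, and C2 and C3 are drawn as stereocentres.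

On geometries from B3LYP-D3(BJ)/def2-SVP throughout: electronic energies in the gas phase, with barriers from the separated molecules. At M06-2X/def2-TZVP this step's barrier is 23.8 kcal/mol, at ωB97M-V/def2-TZVP 23.9 kcal/mol: a move by +0.1 kcal/mol. Its class, 99 steps computed alike, has a median of -0.4 kcal/mol for that change, with eight of ten from -1.3 kcal/mol to +0.2 kcal/mol: this step lies inside that span. Between M06-2X/def2-TZVP and ωB97M-V/def2-TZVP the class's median move is small, -0.4 kcal/mol: on a next step of this class computed alike it is the allowance that counts: 0.9 kcal/mol around the barrier at M06-2X/def2-TZVP with the median added, as in eight of ten or more of these steps. For this step the sum is 23.4 kcal/mol and the barrier at ωB97M-V/def2-TZVP 23.9 kcal/mol: 0.5 kcal/mol apart, within the allowance; without the median added the miss is 0.1 kcal/mol; this step is one of the 99 steps counted.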